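The bonds to be made and broken are read from the atom labels of the reaction as drawn: `C[C:7](=[O:9])[C:10](C(F)(F)F)=[C:5]=[O:6].CS(=O)(=O)/[N:3]=[CH:8]/C>>CS(=O)(=O)[N:3]1[C:5](=[O:6])[C:10](C(F)(F)F)=[C:7](C)[O:9][C@@H:8]1C`. The step drawn here, read from left to right, is a [4+2] cycloaddition of an alpha-oxoketene with an imine to a 2,3-dihydro-1,3-oxazin-4-one.

On the left, the alpha-oxoketene is an open chain. C5 is its ketene carbon, double-bonded to O6 on one side and to C10 on the other. C10 carries the trifluoromethyl group and also C7, a carbonyl carbon that bears a methyl group and is double-bonded to O9. The imine has a double bond between N3 and C8; N3 carries the methylsulfonyl group, and C8 carries one hydrogen and a methyl group. On the right stands one molecule, built on a six-membered ring that holds one nitrogen and one oxygen. Two bonds form: O9-C8 joins the carbonyl oxygen of the oxoketene to the imine carbon, and C5-N3 joins the ketene carbon to the imine nitrogen. No pair of atoms bonded on the left is parted on the right; what is gone are double bonds. C8-N3 drops to a single bond, O9-C7 drops to a single bond, and C10-C5 drops to a single bond, while C7-C10 rises to a double bond. That new double bond has the trifluoromethyl group at C10 and the methyl group at C7. C5 is a carbonyl carbon bonded to O6, N3 and C10. N3 is bonded to C5, C8 and the sulfur of the methylsulfonyl group. C8 bears O9, N3, a hydrogen and a methyl group, and is drawn as a stereocentre of one defined configuration.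

The energies are electronic, in the gas phase; the two levels differ in how the energy is computed, not in the structures: the geometries are those of B3LYP-D3(BJ)/def2-SVP; each reaction energy is taken between the separate, relaxed molecules of the two sides. This step's reaction energy is -39.0 kcal/mol at B3LYP-D3(BJ)/def2-SVP and -28.1 kcal/mol at B3LYP-D3(BJ)/def2-TZVP: a shift of +10.9 kcal/mol. In this class, with 40 steps counted, the median shift is +11.1 kcal/mol and eight of ten fall between +8.6 kcal/mol and +12.3 kcal/mol; this step is among those counted and lies inside that span. Given a further step of the class, the reaction energy at B3LYP-D3(BJ)/def2-TZVP is estimated as the one at B3LYP-D3(BJ)/def2-SVP plus 11.1 kcal/mol, allowing 2.5 kcal/mol, that span's farthest reach from its median; what the margin covers is the shift's spread among the counted steps, not the error of either level. Applied to this step, the rule turns -39.0 kcal/mol into -27.9 kcal/mol (plus 11.1 kcal/mol); the calculation at B3LYP-D3(BJ)/def2-TZVP has -28.1 kcal/mol, 0.2 kcal/mol away, inside the margin.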